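`C[C:5](=[S:4])[O:7][c:2]1ccccc1F`

Good morning, and let us start with two bonds: C2-S4 has to form and C2-O7 has to break, and here is the reaction as drawn, `C[C:5](=[S:4])[O:7][c:2]1ccccc1F>>C[C:5]([S:4][c:2]1ccccc1F)=[O:7]`. As drawn, from left to right, this step is a 1,3 shift of an aryl group from oxygen to sulfur in O-aryl thiono compounds. Take it slowly, and keep the labels in front of you. Read the left side with me. C5 carries a methyl group, a double bond to S4 and a single bond to O7, and O7 in turn is bonded to C2, a carbon of a six-membered ring. The fluorine stands on the ring carbon next to C2. Now read the right side. C2 is bonded to S4, S4 to C5, and C5 holds O7 by a double bond and still carries its methyl group. On the way across, O7-C5 rises to a double bond and C5-S4 drops to a single bond. You see the two atoms trade roles: on the left O7 is the bridge between C5 and C2 and S4 is the terminal atom, on the right S4 is the bridge and O7 the terminal atom. So C2, with its ring, moves from O7 to S4.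

Two conventions before we walk the path. What follows is electronic energy at B3LYP-D3(BJ)/def2-SVP in the gas phase, with each barrier counted from the minimum at the reactant end of the path, wherever nothing else is named. Alongside that, the bond orders are of Wiberg's kind, in the IAO basis.

Now look at C2 and its two neighbours, S4 and O7. What do C2-S4 and C2-O7 measure on the climb? Once 27% of the stretch of the path in which the bonds change lies behind, the electronic energy at B3LYP-D3(BJ)/def2-SVP in the gas phase has come to 32.5 kcal/mol above the minimum at the reactant end of the path; C2-S4 measures 2.40 Å (bond order 0.23), C2-O7 measures 1.62 Å (0.76).

Where does the transition state lie? The transition state comes at 50% of the stretch of the path in which the bonds change. And how high is it? The computed answer is a barrier of 41.7 kcal/mol at B3LYP-D3(BJ)/def2-SVP in the gas phase, in electronic energy, above the minimum at the reactant end of the path, and beside it stands a barrier of 43.8 kcal/mol at ωB97M-V/def2-TZVP//B3LYP-D3(BJ)/def2-SVP in the gas phase, in electronic energy, above the minimum at the reactant end of the path. How far have the bond changes come at that point? Judged by how far the bond changes have come at the transition state, 53% on average (under 40% early, over 60% late), the transition state is central; the per cent of the stretch says where it lies on the way, which is another measure. As for its shape, the path has a single stage.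

Now move on along the path and keep your eye on the same atoms, C2, S4 and O7. What has become of C2-S4 and C2-O7 further on? Once 73% of the stretch of the path in which the bonds change lies behind, the electronic energy at B3LYP-D3(BJ)/def2-SVP in the gas phase has come to 32.7 kcal/mol above the minimum at the reactant end of the path; C2-S4 measures 2.13 Å (bond order 0.83), C2-O7 measures 2.06 Å (0.15). The point at 73% of that stretch is not the path's end: its energy stands 45.3 kcal/mol above the minimum at the product end of the path. The whole step comes out with a reaction energy of -12.6 kcal/mol at B3LYP-D3(BJ)/def2-SVP in the gas phase, in electronic energy, between the minima at the two ends of the path.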